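`C/[N+:3]([CH2-:6])=[CH:9]/C.c1coc(C[C:1]#[CH:8])n1`

The bonds change in a ring of five atoms: N3, C6 and C9 of `C/[N+:3]([CH2-:6])=[CH:9]/C`, and C1 and C8 of `c1coc(C[C:1]#[CH:8])n1`. C6 is a plain methylene end, C9 bears a methyl group, and N3 stands between them with a methyl group of its own. In the other molecule, C1 bears the methylene link to the oxazole ring and C8 bears a hydrogen. Each end of the three-atom unit has to meet one end of the triple bond, and there are two ways to pair them.

One way is `C/[N+:3]([CH2-:6])=[CH:9]/C.c1coc(C[C:1]#[CH:8])n1>>C[N:3]1[CH2:6][CH:8]=[C:1](Cc2ncco2)[C@H:9]1C`: C9-C1 forms and C6-C8 forms, giving `C[C@@H]1C(Cc2ncco2)=CCN1C`. The other way is `C/[N+:3]([CH2-:6])=[CH:9]/C.c1coc(C[C:1]#[CH:8])n1>>C[N:3]1[CH2:6][C:1](Cc2ncco2)=[CH:8][C@H:9]1C`: C9-C8 forms and C6-C1 forms, giving `C[C@@H:9]1[CH:8]=[C:1](Cc2ncco2)[CH2:6][N:3]1C`. Call these the substituted carbon at substituted carbon path and the substituted carbon at unsubstituted carbon path: C9, the substituted end of the three-atom unit, meets either C1, the substituted end of the triple bond, or C8, the unsubstituted one. Either way, two new carbon-carbon bonds close the ring. On both paths C9-N3 drops to a single bond and C1-C8 drops to a double bond, and the drawn charges on N3 and C6 are gone in the product. The two products are isomers. They differ in where the link to the oxazole ring ends up: on the ring carbon beside C9, or on the ring carbon beside C6.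

For a chemist who cares which isomer comes out of this ring closure, the open questions are plain. Which pairing comes with the lower barrier, and by how much? What separates the two transition states?

For tracking the bonds, charges are IAO charges and bond orders are Wiberg bond orders in the IAO basis, at B3LYP-D3(BJ)/def2-SVP. Take the pairing of C9 with C1. How far have its new bonds come? C9-C1 stands at 18% of its change in bond order at the transition state of the substituted carbon at substituted carbon path, and C6-C8 stands at 21% of its change in bond order. Does one of them run on alone? At the transition state of the substituted carbon at substituted carbon path, C6-C8 and C9-C1 are about equally far along.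

The pairing of C9 with C8 comes next. C9-C8 stands at 20% of its change in bond order at the transition state of the substituted carbon at unsubstituted carbon path, and C6-C1 stands at 19% of its change in bond order. Here too the two new bonds can be set against each other: at the transition state of the substituted carbon at unsubstituted carbon path, C9-C8 and C6-C1 are about equally far along. Where along the way do these structures stand? The transition state is early in both paths.

Now the energies. Unless the sentence names something else, read every energy as electronic energy at ωB97M-V/def2-TZVP on geometries from B3LYP-D3(BJ)/def2-SVP in the gas phase and every barrier as measured from the separated molecules. What barrier does each path have? The barrier in electronic energy above the separated molecules at ωB97M-V/def2-TZVP//B3LYP-D3(BJ)/def2-SVP in the gas phase on the substituted carbon at substituted carbon path, -1.0 kcal/mol, and that on the substituted carbon at unsubstituted carbon path, -0.4 kcal/mol, are about the same. Put side by side, the barrier in electronic energy above the separated molecules at ωB97M-V/def2-TZVP//B3LYP-D3(BJ)/def2-SVP in the gas phase of the substituted carbon at unsubstituted carbon path and that of the substituted carbon at substituted carbon path lie 0.6 kcal/mol apart, which counts as about the same. In the calculation, the substituted carbon at substituted carbon path and the substituted carbon at unsubstituted carbon path lie too close to name a winner.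

Where do the two transition states part ways? Start with the two carbon ends of the three-atom unit: the two paths are about the same in the charge on C9 and the charge on C6, all at the transition state. The carbons of the triple bond are next. One path shows a charge of -0.09 e on C1 at the transition state of the substituted carbon at substituted carbon path beside a charge of -0.26 e on C8. The other path shows a charge of -0.26 e on C8 at the transition state of the substituted carbon at unsubstituted carbon path beside a charge of -0.08 e on C1.

What of the two products? The reaction energy in electronic energy between the separate, relaxed molecules of the two sides at ωB97M-V/def2-TZVP//B3LYP-D3(BJ)/def2-SVP in the gas phase on the substituted carbon at substituted carbon path, -88.0 kcal/mol, and that on the substituted carbon at unsubstituted carbon path, -87.3 kcal/mol, are about the same. One further comparison comes from the method behind the geometries: the barrier in electronic energy above the separated molecules at B3LYP-D3(BJ)/def2-SVP in the gas phase on the substituted carbon at substituted carbon path, -4.3 kcal/mol, and that on the substituted carbon at unsubstituted carbon path, -3.5 kcal/mol, are about the same.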